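A: The chloro member `Cl[C:8]1=[C:9](Cl)[CH2:6][C:4](=[O:5])[CH2:7]1` is a ketone in a five-membered ring. The carbonyl carbon C4 is flanked by the methylene carbons C6 and C7, and C8 and C9 carry the ring double bond. Chlorine sits on C9 in both members. The fluoro member `F[C:8]1=[C:9](Cl)[CH2:6][C:4](=[O:5])[CH2:7]1` differs in one group: fluorine in place of chlorine on C8.

B: Where does C8 stand relative to the reacting atoms?

A: C7-C4 breaks, C6-C4 breaks, and C4 leaves with O5 as carbon monoxide. C7-C8 rises to a double bond, C9-C6 rises to a double bond, C4-O5 rises to a triple bond, and C8-C9 drops to a single bond. The varied group sits one bond from C7, a carbon that loses its bond to C4.

B: What would one expect from the structures alone?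

A: The forecaster reasoned that chlorine would smooth the shift of electron density across the four carbons. It argued, mistakenly, that fluorine would give up its lone pairs less willingly; on a double bond, fluorine is a better π donor than chlorine. It thought that the inductive pull of fluorine would tighten the C8-C9 double bond in the reactant. The forecaster concluded that the chloro member would have the lower barrier, and it named a size for the gap.

B: Now the barriers.

A: The level is ωB97M-V/def2-TZVP//B3LYP-D3(BJ)/def2-SVP in the gas phase and the energies are given in electronic energy, unless something else is named; a barrier is counted from the reactant at its lowest located minimum. The blind forecast that the chloro member would have the lower barrier does not hold: the barrier in electronic energy above the reactant at its lowest located minimum at ωB97M-V/def2-TZVP//B3LYP-D3(BJ)/def2-SVP in the gas phase for the chloro member, 58.1 kcal/mol, is higher than that for the fluoro member, 56.5 kcal/mol.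

B: And from one member to the other?

A: The barrier in electronic energy above the reactant at its lowest located minimum at ωB97M-V/def2-TZVP//B3LYP-D3(BJ)/def2-SVP in the gas phase of the fluoro member lies 1.6 kcal/mol below that of the chloro member. The blind forecast of 1.5 kcal/mol for the gap by which the chloro member would lie below the other, both barriers taken in electronic energy above the reactant at its lowest located minimum at ωB97M-V/def2-TZVP//B3LYP-D3(BJ)/def2-SVP in the gas phase, came out 3.1 kcal/mol too large.

B: Now the transition state of each member. What of C7-C4, on the carbon next to C8, and of C6-C4?

A: Bond orders are Wiberg bond orders in the IAO basis, at B3LYP-D3(BJ)/def2-SVP. The two members are about the same in the mean share of their change in bond order that the two breaking bonds have made, the share of its change in bond order that C7-C4 has made, the share of its change in bond order that C6-C4 has made and the synchronicity, all at the transition state. For the chloro member alone, at the transition state of the chloro member, C6-C4 and C7-C4 are about equally far along. On its place along the path, the transition state is central in both members.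

B: Where does the step end?

A: With carbon monoxide and the diene as separate molecules, the reaction energy in electronic energy between the separate, relaxed molecules of the two sides at ωB97M-V/def2-TZVP//B3LYP-D3(BJ)/def2-SVP in the gas phase for the fluoro member, 21.8 kcal/mol, is lower than that for the chloro member, 25.2 kcal/mol.

B: And at the level of the geometries?

A: There, the barrier in electronic energy above the reactant at its lowest located minimum at B3LYP-D3(BJ)/def2-SVP in the gas phase for the fluoro member, 53.9 kcal/mol, is lower than that for the chloro member, 55.7 kcal/mol.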